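I have `C[C:8](=[O:1])/[CH:6]=[C:4](/c1cccnc1)[CH3:5]>>C/[C:8]([OH:1])=[CH:6]/[C:4](c1cccnc1)=[CH2:5]` in front of me, and in it H5-C5 has to break and H5-O1 has to form. H5 starts on the methyl carbon C5 and ends on the carbonyl oxygen O1. I trace the chain between them. C5 is bonded to C4, C4 is double-bonded to C6, C6 is joined to C8, and C8 carries O1. Reading the two drawings, C5-C4 rises to a double bond, C4-C6 drops to a single bond, C6-C8 rises to a double bond and C8-O1 drops to a single bond. C4 keeps its nitrogen-bearing ring on both sides of the arrow, and C8 keeps its methyl group.

As drawn, from left to right, this step is a [1,5] sigmatropic shift of hydrogen from a methyl group, cis to the carbonyl group, to the oxygen of an enone or enal, giving a dienol.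

What is open? How high is the saddle point above the reactant `CC(=O)/C=C(\C)c1cccnc1`? And what becomes of that number when I change the kind of energy, the level, or the medium?

I fix my convention now. The level here is ωB97M-V/def2-TZVP//B3LYP-D3(BJ)/def2-SVP in the gas phase and the kind of energy electronic energy, save where another is named; a barrier is measured from the reactant at its lowest located minimum. For this step the calculation gives a 28.8 kcal/mol barrier in electronic energy above the reactant at its lowest located minimum at ωB97M-V/def2-TZVP//B3LYP-D3(BJ)/def2-SVP in the gas phase.

That is my starting number, and I take the kinds of energy one at a time. I bring in zero-point energy, and the step has a 26.1 kcal/mol barrier in electronic energy with zero-point energy above the reactant at its lowest located minimum at ωB97M-V/def2-TZVP//B3LYP-D3(BJ)/def2-SVP in the gas phase. Enthalpy is next, with a 25.4 kcal/mol barrier in enthalpy above the reactant at its lowest located minimum at ωB97M-V/def2-TZVP//B3LYP-D3(BJ)/def2-SVP in the gas phase. Then I go to free energy, where I write down a 27.3 kcal/mol barrier in free energy (harmonic, 1 atm) above the reactant at its lowest located minimum at ωB97M-V/def2-TZVP//B3LYP-D3(BJ)/def2-SVP in the gas phase.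

The treatment after Grimme places the entropy of each vibration between that of a harmonic oscillator and that of a free rotor, the softer the vibration the closer to the rotor, while zero-point energy and enthalpy stay harmonic. With that treatment I note a 27.0 kcal/mol barrier in free energy (low modes after Grimme, 1 atm) above the reactant at its lowest located minimum at ωB97M-V/def2-TZVP//B3LYP-D3(BJ)/def2-SVP in the gas phase.

I switch the standard state next. The harmonic treatment comes to a 27.3 kcal/mol barrier in free energy (harmonic, 1 M) above the reactant at its lowest located minimum at ωB97M-V/def2-TZVP//B3LYP-D3(BJ)/def2-SVP in the gas phase. The treatment after Grimme comes to a 27.0 kcal/mol barrier in free energy (low modes after Grimme, 1 M) above the reactant at its lowest located minimum at ωB97M-V/def2-TZVP//B3LYP-D3(BJ)/def2-SVP in the gas phase.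

I keep the geometries and change the level. The barrier in electronic energy above the reactant at its lowest located minimum in the gas phase, always with the saddle point and the minima on both sides as optimised at B3LYP-D3(BJ)/def2-SVP, comes to 26.3 kcal/mol at B3LYP-D3(BJ)/def2-SVP, 29.8 kcal/mol at B3LYP-D3(BJ)/6-31G(d), 27.3 kcal/mol at B3LYP-D3(BJ)/def2-TZVP, 29.1 kcal/mol at ωB97X-D/def2-TZVP and 28.8 kcal/mol at ωB97M-V/def2-TZVP.

I hold each one against the level of the geometries. Set against B3LYP-D3(BJ)/def2-SVP, B3LYP-D3(BJ)/6-31G(d)//B3LYP-D3(BJ)/def2-SVP raises the barrier, counted from the reactant at its lowest located minimum, by 3.5 kcal/mol, both in electronic energy in the gas phase. I change the basis set again: set against B3LYP-D3(BJ)/def2-SVP, B3LYP-D3(BJ)/def2-TZVP//B3LYP-D3(BJ)/def2-SVP moves the barrier, counted from the reactant at its lowest located minimum, by 1.0 kcal/mol, which counts as about the same, both in electronic energy in the gas phase. Then I change the functional as well: set against B3LYP-D3(BJ)/def2-SVP, ωB97X-D/def2-TZVP//B3LYP-D3(BJ)/def2-SVP raises the barrier, counted from the reactant at its lowest located minimum, by 2.8 kcal/mol, both in electronic energy in the gas phase.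

Solvent comes last, two media with two continuum models each. At B3LYP-D3(BJ)/def2-SVP, in electronic energy, a conductor-like polarizable continuum model of acetonitrile in place of the gas phase raises the barrier, counted from the reactant at its lowest located minimum, by 1.4 kcal/mol. I try the second model of that medium: at B3LYP-D3(BJ)/def2-SVP, in electronic energy, the SMD (solvation model based on density) continuum model of acetonitrile in place of the gas phase raises the barrier, counted from the reactant at its lowest located minimum, by 1.3 kcal/mol. Now the other medium. At B3LYP-D3(BJ)/def2-SVP, in electronic energy, a conductor-like polarizable continuum model of toluene in place of the gas phase moves the barrier, counted from the reactant at its lowest located minimum, by 0.7 kcal/mol, which counts as about the same. Its second model remains: at B3LYP-D3(BJ)/def2-SVP, in electronic energy, the SMD (solvation model based on density) continuum model of toluene in place of the gas phase moves the barrier, counted from the reactant at its lowest located minimum, by 0.7 kcal/mol, which counts as about the same.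

Where does the step lead? It leads to the dienol `C=C(/C=C(/C)O)c1cccnc1`. The step shows a reaction energy of 10.5 kcal/mol in electronic energy between the minima at the two ends of the path at B3LYP-D3(BJ)/def2-SVP in the gas phase. It has a reaction energy of 9.0 kcal/mol in electronic energy between the minima at the two ends of the path at ωB97M-V/def2-TZVP//B3LYP-D3(BJ)/def2-SVP in the gas phase.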